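`CC(=O)O/[CH:1]=[CH:5]\[CH:6]=[CH2:9].O=C1OC[CH:3]=[CH:2]1`

Let us start with the bonds. C9-C3 forms and C1-C2 forms; these are the two new bonds, and nothing in the drawing breaks outright. Inside the diene, C9-C6 drops to a single bond and C5-C1 drops to a single bond, while C6-C5 rises to a double bond. In the other partner, C3-C2 drops to a single bond.

Now the molecules. The diene is `CC(=O)O/[CH:1]=[CH:5]\[CH:6]=[CH2:9]`. It has the acetoxy group on C1 and a plain methylene end at C9. The second molecule is `O=C1OC[CH:3]=[CH:2]1`, an unsaturated lactone with a ring of five atoms. There C2 is bonded to the carbonyl carbon, and C3 is bonded to the ring methylene next to the oxygen. We write the product as `CC(=O)O[C@@H:1]1[CH:5]=[CH:6][CH2:9][C@@H:3]2COC(=O)[C@H:2]12`. C1, C2 and C3 are all stereocentres in it, and the lactone ring shares the bond between C2 and C3 with the new carbocycle.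

At the saddle point the reacting atoms C1, C5, C6, C9, C3 and C2 form a ring of six atoms, and the approach we are looking at is the exo one. The geometries, the saddle point's and those of the minima on both sides, were optimised at B3LYP-D3(BJ)/def2-SVP in the gas phase. Every other level is a single point on those structures.

What is open? How high is this barrier at the level of the geometries? What do the other two levels make of it, and how far does each number lie from the first one?

One convention before any energy goes on the board: energies are given in electronic energy at B3LYP-D3(BJ)/def2-SVP in the gas phase, unless something else is named, and a barrier is counted from the separated molecules.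

For the climb itself, the calculation gives a barrier of 15.1 kcal/mol in electronic energy above the separated molecules at B3LYP-D3(BJ)/def2-SVP in the gas phase. Across the whole step we write down a reaction energy of -41.3 kcal/mol in electronic energy between the separate, relaxed molecules of the two sides at B3LYP-D3(BJ)/def2-SVP in the gas phase.

We keep the basis set and change the rest of the name. The single points yield a barrier of 19.1 kcal/mol in electronic energy above the separated molecules at ωB97X-D/def2-SVP//B3LYP-D3(BJ)/def2-SVP in the gas phase. Against our starting number, going from B3LYP-D3(BJ)/def2-SVP to ωB97X-D/def2-SVP//B3LYP-D3(BJ)/def2-SVP, in electronic energy in the gas phase, raises the barrier, counted from the separated molecules, by 4.0 kcal/mol. For the step as a whole we find a reaction energy of -48.7 kcal/mol in electronic energy between the separate, relaxed molecules of the two sides at ωB97X-D/def2-SVP//B3LYP-D3(BJ)/def2-SVP in the gas phase.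

Then the third name. Here we obtain a barrier of 22.7 kcal/mol in electronic energy above the separated molecules at ωB97M-V/def2-TZVP//B3LYP-D3(BJ)/def2-SVP in the gas phase. The reaction energy comes out as a reaction energy of -41.7 kcal/mol in electronic energy between the separate, relaxed molecules of the two sides at ωB97M-V/def2-TZVP//B3LYP-D3(BJ)/def2-SVP in the gas phase. As for the shift, going from B3LYP-D3(BJ)/def2-SVP to ωB97M-V/def2-TZVP//B3LYP-D3(BJ)/def2-SVP, in electronic energy in the gas phase, raises the barrier, counted from the separated molecules, by 7.7 kcal/mol.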